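Student: When this molecule splits into two fragments, how high is the barrier, and what number does each level of theory give for it?

Tutor: Let us begin with the drawing, `N[C:9](=[N:3][CH:1]=O)[NH2:7]>>N[C:9]#[N:3].O=[CH:1][NH2:7]`. On the left, C9 carries two amino groups, one of which is N7, and it has a double bond to N3. N3 is bonded to C1, the carbon of a formyl group, with one hydrogen and a doubly bonded oxygen. The reacting atoms are thus a central nitrogen with a carbon on each side, plus one amino nitrogen on the far carbon. Now compare the right side. N7 still carries its two hydrogens, and it now sits on C1. The second amino group stays on C9, and C9-N3, double on the left, is drawn triple on the right. So N7-C1 forms, C1-N3 breaks and C9-N7 breaks, and one molecule becomes two.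

All of this happens in a single step. At the saddle point, N7, C1, N3 and C9 form a ring of four atoms. That saddle point and the minima on both sides were optimised at B3LYP-D3(BJ)/def2-SVP, and every other level named here is a single point on those geometries.

So two questions are open. How high does the saddle point stand above the reactant end, and what do the other levels say? Energies are given in electronic energy at B3LYP-D3(BJ)/def2-SVP in the gas phase, unless something else is named, and a barrier is counted from the minimum at the reactant end of the path. The calculation finds a 77.7 kcal/mol barrier in electronic energy above the minimum at the reactant end of the path at B3LYP-D3(BJ)/def2-SVP in the gas phase. Beside it stands a reaction energy in electronic energy between the minima at the two ends of the path at B3LYP-D3(BJ)/def2-SVP in the gas phase that comes to 23.8 kcal/mol.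

Now keep the basis set and leave out the dispersion term. That gives a 78.0 kcal/mol barrier in electronic energy above the minimum at the reactant end of the path at B3LYP/def2-SVP//B3LYP-D3(BJ)/def2-SVP in the gas phase, along with a reaction energy in electronic energy between the minima at the two ends of the path at B3LYP/def2-SVP//B3LYP-D3(BJ)/def2-SVP in the gas phase that comes to 22.7 kcal/mol. At B3LYP-D3(BJ)/def2-SVP, in electronic energy, the D3(BJ) dispersion term moves the barrier, counted from the minimum at the reactant end of the path, by 0.3 kcal/mol, which counts as about the same.

Two levels remain, and each has another name for both its method and its basis set. What does M06-2X/def2-TZVP give? The answer is a 75.2 kcal/mol barrier in electronic energy above the minimum at the reactant end of the path at M06-2X/def2-TZVP//B3LYP-D3(BJ)/def2-SVP in the gas phase, with a reaction energy in electronic energy between the minima at the two ends of the path at M06-2X/def2-TZVP//B3LYP-D3(BJ)/def2-SVP in the gas phase that comes to 18.9 kcal/mol. Set against B3LYP-D3(BJ)/def2-SVP, M06-2X/def2-TZVP//B3LYP-D3(BJ)/def2-SVP lowers the barrier, counted from the minimum at the reactant end of the path, by 2.5 kcal/mol, both in electronic energy in the gas phase.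

And what of ωB97M-V/def2-TZVP? Here the calculation has a 74.9 kcal/mol barrier in electronic energy above the minimum at the reactant end of the path at ωB97M-V/def2-TZVP//B3LYP-D3(BJ)/def2-SVP in the gas phase, next to a reaction energy in electronic energy between the minima at the two ends of the path at ωB97M-V/def2-TZVP//B3LYP-D3(BJ)/def2-SVP in the gas phase that comes to 19.7 kcal/mol. Set against B3LYP-D3(BJ)/def2-SVP, ωB97M-V/def2-TZVP//B3LYP-D3(BJ)/def2-SVP lowers the barrier, counted from the minimum at the reactant end of the path, by 2.8 kcal/mol, both in electronic energy in the gas phase.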